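The bonds to settle in `CC(C)[C:6](=[O:7])/[CH:3]=[CH:1]\[O:2][Si:4](C)(C)C>>CC(C)/[C:6]([O:7][Si:4](C)(C)C)=[CH:3]/[CH:1]=[O:2]` are O7-Si4, which has to form, and O2-Si4, which has to break. The step drawn here, read from left to right, is a 1,5-shift of a silyl group between the two oxygens of a silyl enol ether of a 1,3-dicarbonyl compound.

The reactant is an open chain of three carbons, C6, C3 and C1, with a ketone at one end and a silyl enol ether at the other. C6 is the ketone carbon: it carries the isopropyl group, a double bond to O7 and a single bond to C3. C3 and C1 each bear one hydrogen and share a double bond. C1 also bears O2, and O2 bears Si4, the silicon with its three methyl groups. As drawn, C6 and O2 stand cis across the C3-C1 double bond. O7 is the carbonyl oxygen and carries nothing else.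

Si4 changes partners from O2 to O7, and no carbon-carbon bond is made or broken. The four remaining changes lie along the chain that links the two oxygens. O7-C6 drops to a single bond. C6-C3 rises to a double bond. C3-C1 drops to a single bond. C1-O2 rises to a double bond. The isopropyl group stays on C6, and the two hydrogens stay on C3 and C1.

The product is new at both ends: an aldehyde at C1, with its double bond to O2, and a silyl enol ether at C6, where O7 now bears Si4. As drawn, O7 and C1 stand cis across the new C6-C3 double bond.

Barriers from the reactant at its lowest located minimum, in electronic energy, in the gas phase, on geometries optimised at B3LYP-D3(BJ)/def2-SVP. This step's barrier reads 12.1 kcal/mol at M06-2X/def2-TZVP and 10.4 kcal/mol at ωB97M-V/def2-TZVP, a move by -1.7 kcal/mol. Eight of ten of the 96 steps of its class computed alike show a move between -1.8 kcal/mol and -0.6 kcal/mol, with a median of -1.3 kcal/mol: this step lies inside that span. For a next step of this class computed alike: add the class's median to the barrier at M06-2X/def2-TZVP and allow for 0.7 kcal/mol: in eight of ten or more of these steps the sum lay that near the barrier at ωB97M-V/def2-TZVP. On this step itself 12.1 kcal/mol with the median added gives 10.8 kcal/mol, 0.4 kcal/mol from the 10.4 kcal/mol at ωB97M-V/def2-TZVP: within that allowance; taken as it is, the barrier at M06-2X/def2-TZVP misses that at ωB97M-V/def2-TZVP by 1.7 kcal/mol; this step is itself among the 96 steps counted.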